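`[CH2:6]=[S+:4][O-:3].C[C:7](C)=[CH:5]C(F)(F)F>>C[C:7]1(C)[O:3][S:4][CH2:6][C@@H:5]1C(F)(F)F`

`[CH2:6]=[S+:4][O-:3].C[C:7](C)=[CH:5]c1ncco1>>C[C:7]1(C)[O:3][S:4][CH2:6][C@@H:5]1c1ncco1`

The two reactions shown share their class: either one, taken from left to right as drawn, is a 1,3-dipolar cycloaddition of a sulfine (a thiocarbonyl oxide) to an alkene.

The single change between the two is the group on C5: the trifluoromethyl member has a trifluoromethyl group there, the oxazol-2-yl member an oxazol-2-yl ring, joined through its carbon between nitrogen and oxygen. On the left-hand side of both stands the same sulfine, `[CH2:6]=[S+:4][O-:3]`, with a methylene end C6 double-bonded to S4, and O3 on S4; S4 carries a formal plus charge and O3 a formal minus charge. Beside it stands the alkene, `C[C:7](C)=[CH:5]C(F)(F)F` in the trifluoromethyl member and `C[C:7](C)=[CH:5]c1ncco1` in the oxazol-2-yl member, with C5 double-bonded to C7 and two methyl groups on C7. On the right-hand side stands one molecule, `C[C:7]1(C)[O:3][S:4][CH2:6][C@@H:5]1C(F)(F)F` in the trifluoromethyl member and `C[C:7]1(C)[O:3][S:4][CH2:6][C@@H:5]1c1ncco1` in the oxazol-2-yl member: a five-membered ring of O3, S4, C6, C5 and C7, and the two formal charges are gone. The new bonds are C6-C5 and O3-C7. C6-S4 drops to a single bond, and C5-C7 drops to a single bond. The changed group sits directly on C5, an atom whose bonds change: on the alkene carbon at the left, on the ring carbon bonded to C6 at the right.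

Two reaction energies within 1.0 kcal/mol of each other are too close to call; otherwise the more negative one is named as the lower; the four numbers rest on the structures optimised in the gas phase; for both members the reaction energy is taken between the separate, relaxed molecules of the two sides, right-hand side less left-hand side; the level B3LYP-D3(BJ)/def2-SVP and electronic energy are common to the four reaction energies.

The reaction energies in the gas phase are -48.2 kcal/mol (the trifluoromethyl member) and -42.8 kcal/mol (the oxazol-2-yl member), so that the trifluoromethyl member lies 5.4 kcal/mol lower.

Taken in a conductor-like polarizable continuum model of acetonitrile, the reaction energy is -44.7 kcal/mol in the trifluoromethyl member's case and -40.1 kcal/mol in the oxazol-2-yl member's, so that the trifluoromethyl member lies 4.6 kcal/mol lower.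

On paper, the oxazol-2-yl member's reaction forwards and the trifluoromethyl member's backwards add up to an exchange, whose energy is the oxazol-2-yl member's reaction energy less the trifluoromethyl member's.

Between the gas phase and the conductor-like model of acetonitrile the shifts in reaction energy are +3.5 kcal/mol for the trifluoromethyl member, +2.7 kcal/mol for the oxazol-2-yl member: the difference goes from +5.4 kcal/mol to +4.6 kcal/mol, a change of 0.8 kcal/mol.

For this class the count runs over 480 pairs, which draw on 376 reactions: one reaction energy shifts by 3.4 kcal/mol and a pair's difference by 0.6 kcal/mol (median sizes); in eight pairs out of ten the difference changes by 1.1 kcal/mol at most; 374 pairs can be ranked in the gas phase, and in the conductor-like model of acetonitrile the ranking is unchanged in 338, reversed in none and lost, as too close, in 36; this pair is part of that count.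

Looking ahead to the next pair of this class, carry the difference in the gas phase over unchanged; eight times out of ten the difference in the conductor-like model of acetonitrile lies within 1.1 kcal/mol of that; in 338 of the 374 ranked pairs the lower member stays the same; the 0.6 kcal/mol of a difference compares with 3.4 kcal/mol for a reaction energy on its own: at least double; the counts compare one setting with the other and give no verdict on the continuum model.

Carried over unchanged, this pair's difference would be off by 0.8 kcal/mol, within the 1.1 kcal/mol allowed; the ranking is the same both times: the trifluoromethyl member lies lower in the gas phase and in the conductor-like model of acetonitrile.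

How often such an estimate holds was counted on some computed cases of the class; for further cases it may hold less often.

The def2-SVP basis is too small for the bonds of oxidised sulfur. On the same geometries the more reliable ωB97M-V/def2-TZVP gives gas-phase reaction energies of -38.6 kcal/mol for the trifluoromethyl member and -36.4 kcal/mol for the oxazol-2-yl member.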